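`CC(C)=[C:6]1[O:5][C:1](=O)[C@H:4]1c1ncco1`

C4 carries an oxazole ring and C6 an exocyclic isopropylidene group in the reaction as drawn, `CC(C)=[C:6]1[O:5][C:1](=O)[C@H:4]1c1ncco1>>CC(C)=[C:6]=[O:5].O=[C:1]=[CH:4]c1ncco1`. The step drawn here, read from left to right, is a [2+2] cycloreversion of a 4-alkylidene beta-lactone to two ketenes. The reactant, `CC(C)=[C:6]1[O:5][C:1](=O)[C@H:4]1c1ncco1`, contains a four-membered ring of three carbons and one oxygen. Its atoms run C1, O5, C6, C4: C1 is a carbonyl carbon, O5 is the ring oxygen, and C4 is a stereocentre bearing one hydrogen. The oxazole ring joins C4 through the ring carbon that lies between its nitrogen and its oxygen. The bonds C4-C6 and C1-O5 break; they are opposite edges of the four-membered ring and share no atom. O5-C6 rises to a double bond in the first product, `CC(C)=[C:6]=[O:5]`, which is dimethylketene: C6 is its central carbon, doubly bonded to O5 and to the carbon that holds the two methyl groups. C4-C1 rises to a double bond in the second product, `O=[C:1]=[CH:4]c1ncco1`, a ketene whose central carbon is C1, doubly bonded to its carbonyl oxygen and to C4. In this product C4 is a trigonal carbon and no longer a stereocentre. Electronic energies in the gas phase are used throughout; by reaction energy is meant the difference between the separate, relaxed molecules of the two sides; the geometries come from B3LYP-D3(BJ)/def2-SVP and stay the same at both levels. This step's reaction energy is 27.7 kcal/mol at M06-2X/def2-TZVP and 30.1 kcal/mol at ωB97M-V/def2-TZVP; that is a shift of +2.4 kcal/mol. Over 54 counted steps of this class, shifts run from +0.9 kcal/mol to +2.4 kcal/mol in eight cases of ten, with a median of +1.3 kcal/mol; this step, one of those counted, lies at the upper end of that span. With a further step of this class in hand, add 1.3 kcal/mol to its reaction energy at M06-2X/def2-TZVP to estimate the one at ωB97M-V/def2-TZVP, give or take 1.1 kcal/mol, that span's farthest reach from its median; such a margin covers the move from one level to the other and says nothing of the error left at the second. Applied to this step, the rule turns 27.7 kcal/mol into 29.0 kcal/mol (plus 1.3 kcal/mol); the calculation at ωB97M-V/def2-TZVP has 30.1 kcal/mol; 1.1 kcal/mol apart, inside the margin.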